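As drawn, the ring `CCC[c:6]1[n:11][n:4][cH:1][n:9][n:3]1` carries a propyl group on C6 and a hydrogen on C1, while the alkyne `CO[C:8]#[CH:2]` carries a methoxy group on C8 and a hydrogen on C2. The ring is six-membered, with two carbons and four nitrogens. C6 has N3 and N11 as its ring neighbours and C1 has N4 and N9, so the two ring carbons are separated on either side by a nitrogen pair, N3-N9 on one side and N11-N4 on the other. The product is drawn as `CCC[C@:6]12[N:11]=[N:4][C@H:1]([N:9]=[N:3]1)[C:8](OC)=[CH:2]2`. The step drawn here, read from left to right, is a Diels-Alder reaction of an azine with an alkyne.

Reading the two sides against each other, two bonds form, C6-C2 and C1-C8. The propyl-bearing carbon of the ring thus meets the hydrogen-bearing carbon of the alkyne, and the hydrogen-bearing carbon of the ring meets the methoxy-bearing one. In the product C6 is bonded to the propyl group, N3, N11 and C2, and C1 to its hydrogen, N4, N9 and C8. C2-C8, a triple bond in the alkyne, is a double bond in the product. N3-N9 and N11-N4 each rise to a double bond, and C6-N3, C6-N11, N9-C1 and N4-C1 each drop to a single bond. Every atom of both partners is still present in the product as drawn.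

What the drawing leaves open is the energy on the way from one side to the other. What follows is electronic energy at B3LYP-D3(BJ)/def2-SVP in the gas phase, with each barrier counted from the complex of the two partners, wherever nothing else is named. In this account, by bond order is meant the Wiberg bond order in the IAO basis, by charge the IAO charge. The pairs to look at are C6 with C2 and C1 with C8. 2% into the stretch of the path in which the bonds change, the electronic energy at B3LYP-D3(BJ)/def2-SVP in the gas phase stands at 11.5 kcal/mol above the complex of the two partners; C6-C2 is 2.58 Å long (bond order 0.06), C1-C8 is 2.61 Å long (0.05).

Where does the transition state lie? The transition state lies at 42% of the stretch of the path in which the bonds change. How high does it stand? The calculation gives a barrier of 19.9 kcal/mol in electronic energy above the complex of the two partners at B3LYP-D3(BJ)/def2-SVP in the gas phase, and alongside it stands a barrier of 21.4 kcal/mol in electronic energy above the complex of the two partners at ωB97M-V/def2-TZVP//B3LYP-D3(BJ)/def2-SVP in the gas phase. How far have the two forming bonds changed at that point? At the transition state the two forming bonds stand, on average, at 29% of their change in bond order; under 40% counts as early and over 60% as late, so it is early; the per cent of the stretch measures something else, the place on the way. Along the path the bonds change in one stage.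

The next atoms to look at are again C6, C2, C1 and C8. 96% into the stretch of the path in which the bonds change, the electronic energy at B3LYP-D3(BJ)/def2-SVP in the gas phase stands at 26.3 kcal/mol below the complex of the two partners; C6-C2 is 1.65 Å long (bond order 0.93), C1-C8 is 1.57 Å long (0.94). At 96% of that stretch the path is not yet at its end: the energy there lies 14.4 kcal/mol above the minimum at the product end of the path. The step as drawn has a reaction energy that comes to -40.7 kcal/mol in electronic energy between the minima at the two ends of the path at B3LYP-D3(BJ)/def2-SVP in the gas phase.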